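The methoxy member: `CO[C:9]1=[CH:1][CH:5]=[CH:8][C@@H:7]1[SiH3:6]>>CO[C:9]1([SiH3:6])[CH:1]=[CH:5][CH:8]=[CH:7]1`. The (trimethylsilyl)methyl member: `C[Si](C)(C)C[C:9]1=[CH:1][CH:5]=[CH:8][C@H:7]1[SiH3:6]>>C[Si](C)(C)C[C:9]1([SiH3:6])[CH:1]=[CH:5][CH:8]=[CH:7]1`. Taken from left to right as drawn, the one reaction is a [1,5]-sigmatropic shift of a silyl group around a cyclopentadiene ring and so is the other.

Both members keep a five-membered carbon ring that carries a silyl group, from the left-hand side to the right-hand side. On the left of each reaction, the ring has double bonds at C9-C1 and C5-C8, and C7 is the saturated ring carbon, holding Si6 and one hydrogen. On the right, C9 is the saturated ring carbon, holding Si6 and the group that varies.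

The bond changes are the same in both members. The right-hand side has a new bond, Si6-C9, and Si6-C7 is lost. C7-C8 rises to a double bond, and so does C1-C5. C9-C1 drops to a single bond, and so does C5-C8.

The one changed group stands on C9. The methoxy member has a methoxy group there, attached through its oxygen. The (trimethylsilyl)methyl member has a (trimethylsilyl)methyl group there, attached through its methylene carbon. On both sides, this group sits directly on an atom whose bonds change. On the left, that atom is the ring neighbour of C7; on the right, it is the atom bonded to Si6.

Reaction energies are ranked with their signs, the more negative being the lower, and not ranked at 1.0 kcal/mol or less apart; a reaction energy is, for both members, the difference between the reactant and the product, each at its lowest located minimum, left-hand side subtracted from right-hand side; in the solvent model no structure is relaxed again: reactants and products stand as optimised in the gas phase; the reaction energies compared are electronic ones, from the single level B3LYP-D3(BJ)/def2-SVP.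

In the gas phase the methoxy member shows a reaction energy of 14.8 kcal/mol, the (trimethylsilyl)methyl member one of 4.5 kcal/mol; the (trimethylsilyl)methyl member's reaction energy is the lower of the two, by 10.3 kcal/mol.

The reaction energies in a conductor-like polarizable continuum model of acetonitrile are 14.8 kcal/mol (the methoxy member) and 4.9 kcal/mol (the (trimethylsilyl)methyl member); the (trimethylsilyl)methyl member's reaction energy is the lower of the two, by 9.9 kcal/mol.

Run the (trimethylsilyl)methyl member's reaction forwards and the methoxy member's backwards, on paper: the energy of that exchange is the (trimethylsilyl)methyl member's reaction energy less the methoxy member's.

The step from the gas phase to the conductor-like model of acetonitrile changes the reaction energy of the methoxy member by 0.0 kcal/mol and that of the (trimethylsilyl)methyl member by +0.4 kcal/mol; with its sign, the difference is -10.3 kcal/mol before and -9.9 kcal/mol after the change, 0.4 kcal/mol apart.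

The count for this class covers 127 pairs built from 106 reactions: 0.4 kcal/mol is the median size of a difference's change, 0.2 kcal/mol that of a reaction energy's shift; in eight pairs out of ten the change is 0.6 kcal/mol or less; a lower member is named in the gas phase in 108 pairs; in the conductor-like model of acetonitrile that member stays lower in 104, gives way in none, and the call is too close in 4; this pair was itself counted.

On a further pair from this class, the difference in the gas phase serves as the estimate in the conductor-like model of acetonitrile, to within 0.6 kcal/mol eight times out of ten; in 104 of the 108 ranked pairs the lower member stays the same; here the difference is no steadier than a single reaction energy, whose median shift is 0.2 kcal/mol against 0.4 kcal/mol; the accuracy of the continuum model is not what these counts test.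

Carried over unchanged, this pair's difference would be off by 0.4 kcal/mol, within the 0.6 kcal/mol allowed; the ranking is the same both times: the (trimethylsilyl)methyl member lies lower in the gas phase and in the conductor-like model of acetonitrile.

How often such an estimate holds was counted on some computed cases of the class; for further cases it may hold less often.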